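The reactant `O=C1N[CH:7]2[NH:4][CH:1]2O1` is a bicycle in which a three-membered ring is fused to a five-membered ring. The three-membered ring consists of C1, C7 and N4, and N4 bears a hydrogen. C1 is also bonded to the ring oxygen of the five-membered ring, while C7 is bonded to that ring's nitrogen; oxygen and nitrogen both sit on the carbonyl carbon. In the product `[O-]C1=[NH+][CH:7]=[NH+:4][CH-:1]O1` the bond shared by the two rings is gone and a single six-membered ring remains. As drawn, C1 carries a negative formal charge, N4 and the other ring nitrogen each carry a positive one, and the exocyclic oxygen a negative one. One bond breaks, C1-C7. The bond C7-N4 rises to a double bond; as drawn, so does the bond from the carbonyl carbon to the other ring nitrogen, while the carbonyl C=O drops to a single bond.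

The forecaster reasoned that opening the small ring and the heteroatoms on both carbons should make the cleavage cheaper. It reasoned that a charge-separated product with no surrounding medium would make it dearer. The forecaster argued that the ring would keep the two carbon ends from turning freely, and that this would add to the cost. On balance a barrier between these pulls was expected. The forecaster thought that the product would stand high in energy, so the saddle point should look like it, with the two carbons already wide apart. The motion was pictured by the forecaster as one stretch coupled to a flattening of the two carbons, so a path with no intermediate was expected.

Following the path calls for two conventions. For the energies, energies are given in electronic energy at B3LYP-D3(BJ)/def2-SVP in the gas phase, unless something else is named, and a barrier is counted from the minimum at the reactant end of the path. For the electronic quantities, bond orders are Wiberg bond orders in the IAO basis and charges are IAO charges.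

The thing to look at along the way is the separation of the two carbons of the small ring and what it costs. In the middle region, at 48% of the stretch of the path in which the bonds change the electronic energy at B3LYP-D3(BJ)/def2-SVP in the gas phase is 31.9 kcal/mol above the minimum at the reactant end of the path, with C1-C7 at 1.81 Å (bond order 0.78). Where does the top of the path lie? The transition state comes at 117% of the stretch of the path in which the bonds change. The same bond is looked at there: at 117% of the stretch of the path in which the bonds change the electronic energy at B3LYP-D3(BJ)/def2-SVP in the gas phase is 60.5 kcal/mol above the minimum at the reactant end of the path, with C1-C7 at 2.15 Å (bond order 0.19).

On the location of the saddle point, the blind forecast that the transition state would be late holds: judged by how far the bond changes have come, the transition state is late. As to the form of the path, the forecast that the path would run in one stage holds: the path has a single stage.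

What remains is the height of the climb. The path's own summit corresponds to a barrier of 60.5 kcal/mol in electronic energy above the minimum at the reactant end of the path at B3LYP-D3(BJ)/def2-SVP in the gas phase. A single-point energy on the same geometries yields a barrier of 63.3 kcal/mol in electronic energy above the minimum at the reactant end of the path at ωB97M-V/def2-TZVP//B3LYP-D3(BJ)/def2-SVP in the gas phase. The blind forecast of 38.0 kcal/mol for the barrier in electronic energy above the minimum at the reactant end of the path at B3LYP-D3(BJ)/def2-SVP in the gas phase lies 22.5 kcal/mol under the calculated value.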